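`C/[N:7]=[C:6](\c1ccc([N+](=O)[O-])cc1)[N:8]=[N+:4]=[N-:2]`

Two groups stand beside the reacting atoms in this case: a methyl group on N7 and, on C6, a phenyl ring that carries a nitro group at the position opposite its point of attachment. The step is drawn as `C/[N:7]=[C:6](\c1ccc([N+](=O)[O-])cc1)[N:8]=[N+:4]=[N-:2]>>C[n:7]1[c:6](-c2ccc([N+](=O)[O-])cc2)[n:8][n:4][n:2]1`. On the left, C6 is joined to three neighbours: N7 by a double bond, the phenyl ring by a single bond and N8 by a single bond. N8 is the inner end of an azide group, a chain of three nitrogens, N8, N4 and N2, with a formal positive charge on the middle atom N4 and a formal negative charge on the terminal atom N2. As drawn, the azide group and the methyl group stand on opposite sides of the N7-C6 double bond, which places the methyl group on the same side as the phenyl ring.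

Only one molecule appears on the left, so the new bond forms within that molecule. Reading across the arrow, N7 and N2 are unconnected on the left and bonded on the right: N7-N2 is the new bond, and it closes a five-membered ring of N7, C6, N8, N4 and N2. That ring holds one carbon and four nitrogens. The methyl group remains on N7 and the nitrophenyl group remains on C6, both now as substituents of the ring. No bond of the drawn skeleton is lost: the chain of three nitrogens stays intact, and its two ends are now linked through C6 and N7. In the reactant N7-C6 is drawn double and C6-N8 single; in the product both are bonds of the ring. The formal charges of the azide group are absent on the right, and the only formal charges left in the product as drawn stand on the nitro group.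

No structure was relaxed in a solvent: each number there rests on single points at the gas-phase geometries and is set against the gas phase; energies are electronic, at B3LYP-D3(BJ)/def2-SVP, the barrier counted from the minimum at the reactant end of the path; 0.5 kcal/mol or less counts as about the same. The calculation finds a barrier of 13.2 kcal/mol in the gas phase for this step. For acetonitrile, the conductor-like model lowers the barrier by 0.5 kcal/mol; SMD lowers it by 1.2 kcal/mol: the first counts as about the same as in the gas phase. For toluene, the conductor-like model lowers the barrier by 0.2 kcal/mol; SMD lowers it by 0.9 kcal/mol: the first counts as about the same as in the gas phase. In the conductor-like model the barrier comes out about the same in acetonitrile and in toluene: 0.3 kcal/mol apart. The nitro group and the methyl group lie outside the bonds that change. Charges are IAO charges. The labelled atoms are the five that make up the ring of the product as drawn, N7, C6, N8, N4 and N2, and at them N7-N2 forms while C6-N8, N7-C6 and N4-N2 change their bond order. The labelled atoms bear 0.24 e less charge, whatever its sign, at the transition state than at the reactant end of the path. In every 100 steps computed alike whose labelled atoms bear over 0.10 e less charge, signs aside, at the transition state, acetonitrile in the conductor-like model lowers the barrier in 31, raises it in 33 and leaves it about the same in 36: this step belongs to the 36 with about the same barrier; in SMD acetonitrile lowers this step's barrier.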